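Let us start with the one change: a single group, and nothing else. Here is the 2-chlorophenyl member as drawn, `C/[N:4]=[CH:9]/[O:5][c:8]1ncc(-c2ccccc2Cl)cn1>>C[N:4]([CH:9]=[O:5])[c:8]1ncc(-c2ccccc2Cl)cn1`. The tert-butoxy member starts from `C/N=C/Oc1ncc(OC(C)(C)C)cn1`, with a tert-butoxy group in place of the 2-chlorophenyl group on the same ring carbon. Everything else on the board stays as it is.

Now we read the drawing. In the reactant C8 carries O5, and in the product it carries N4, so C8-N4 forms and C8-O5 breaks. O5-C9 rises to a double bond and C9-N4 drops to a single bond. N4 keeps its methyl group and C9 keeps its hydrogen.

Where does our change sit? C8 is the ring carbon between the two ring nitrogens, and the varied group stands on the ring carbon opposite it, with two ring atoms between them along either side. That puts the group on no atom that gains or loses a bond, and next to none.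

Three questions go on the board. What does a group out there do to the barrier? What happens at the saddle point, to the bonds and to the charges on the reacting atoms? Where does the step end?

We take the barrier now. What follows is electronic energy at ωB97M-V/def2-TZVP on geometries from B3LYP-D3(BJ)/def2-SVP in the gas phase, with each barrier counted from the reactant at its lowest located minimum, wherever nothing else is named. Across the pair, from the 2-chlorophenyl member to the tert-butoxy member the barrier in electronic energy above the reactant at its lowest located minimum at ωB97M-V/def2-TZVP//B3LYP-D3(BJ)/def2-SVP in the gas phase goes up by 3.1 kcal/mol, from 34.7 kcal/mol to 37.8 kcal/mol.

Next, the saddle points. By bond order is meant the Wiberg bond order in the IAO basis, by charge the IAO charge, at B3LYP-D3(BJ)/def2-SVP. Along the path from reactant to product, the transition state is central in both members. We begin at C8, with the new bond. What share of its change in bond order has C8-N4 made in each member? And C8-O5, the bond it replaces? What charge sits on C8, on O5 and on N4? The two members are about the same in the share of its change in bond order that C8-N4 has made, the share of its change in bond order that C8-O5 has made, the charge on C8, the charge on O5 and the charge on N4, all at the transition state.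

Now the end of the step, with N4 on the ring and O5 on C9. The reaction energy in electronic energy between the reactant and the product, each at its lowest located minimum at ωB97M-V/def2-TZVP//B3LYP-D3(BJ)/def2-SVP in the gas phase for the 2-chlorophenyl member, -24.2 kcal/mol, is lower than that for the tert-butoxy member, -20.9 kcal/mol.

One last look at the two barriers: the barrier in electronic energy above the reactant at its lowest located minimum at B3LYP-D3(BJ)/def2-SVP in the gas phase for the 2-chlorophenyl member, 33.6 kcal/mol, is lower than that for the tert-butoxy member, 36.3 kcal/mol.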